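`N#Cc1cccc([C:1]#[N+:2][O-:9])c1.C[C:8]#[C:7]Br`

The single change between our two reactions is the group on C7: a bromine atom in the bromo member, a methoxy group in the methoxy member. Let us put both on the board. The bromo member runs `N#Cc1cccc([C:1]#[N+:2][O-:9])c1.C[C:8]#[C:7]Br>>C[c:8]1[c:1](-c2cccc(C#N)c2)[n:2][o:9][c:7]1Br`, and the methoxy member runs `N#Cc1cccc([C:1]#[N+:2][O-:9])c1.CO[C:7]#[C:8]C>>CO[c:7]1[o:9][n:2][c:1](-c2cccc(C#N)c2)[c:8]1C`. The partner `N#Cc1cccc(C#[N+][O-])c1` is the same molecule in both, and the methyl group on C8 stays as it is.

Now we walk through the atoms. C7 is one end of the triple bond and C8 is the other. Two bonds form in this step, O9-C7 and C1-C8, and the product has a ring of five atoms: C1, N2, O9, C7 and C8. In the starting molecule N2 carries a formal positive charge and O9 a formal negative one; in the product both are neutral ring atoms. The varied group stays on C7, right beside O9 in the new ring. It therefore sits directly on an atom that gains a bond, and the ring with its cyano group on C1 is common to both members.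

That leaves us some open questions. What does this swap do to the barrier? What happens to the new bond at C7 itself? Does the new bond at the other end of the triple bond respond as well? And where does each step end?

We fix our setting now: the setting, unless another is named: electronic energy, ωB97M-V/def2-TZVP//B3LYP-D3(BJ)/def2-SVP, the gas phase, with a barrier measured from the separated molecules. In the calculation, going from the bromo member to the methoxy member lowers the barrier in electronic energy above the separated molecules at ωB97M-V/def2-TZVP//B3LYP-D3(BJ)/def2-SVP in the gas phase by 2.6 kcal/mol, from 17.8 kcal/mol to 15.2 kcal/mol. The level of the geometries supplies a second pair of barriers for the same two reactions: the barrier in electronic energy above the separated molecules at B3LYP-D3(BJ)/def2-SVP in the gas phase for the bromo member, 14.4 kcal/mol, is higher than that for the methoxy member, 10.4 kcal/mol.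

Now we turn to the two transition states, taking one bond at a time. We need one definition for this: by bond order is meant the Wiberg bond order in the IAO basis, at B3LYP-D3(BJ)/def2-SVP. The varied group stands on C7. The bond to ask about next is O9-C7. The optimised structures give us this contact directly: O9-C7 at the transition state of the bromo member, 2.31 Å, is shorter than that bond at the transition state of the methoxy member, 2.59 Å. Then we move across to the other end of the triple bond, where C1-C8 at the transition state of the bromo member, 2.27 Å, is longer than that bond at the transition state of the methoxy member, 2.20 Å.

Distances are one measure, and progress in bond order is another. How far has each new bond come? In the bromo member, C1-C8 and O9-C7 are about equally far along at the transition state of the bromo member. Setting the two members side by side, the two members are about the same in the share of its change in bond order that C1-C8 has made and the share of its change in bond order that O9-C7 has made, all at the transition state. As for the place of the saddle region along the path, the transition state is early in both members.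

Where does each step end? We look at the two ring products, and here the reaction energy in electronic energy between the separate, relaxed molecules of the two sides at ωB97M-V/def2-TZVP//B3LYP-D3(BJ)/def2-SVP in the gas phase for the methoxy member, -94.9 kcal/mol, is lower than that for the bromo member, -86.3 kcal/mol.

Does the O9-C7 distance at the transition state go along with the barrier here?

In this pair the lower barrier in electronic energy above the separated molecules at ωB97M-V/def2-TZVP//B3LYP-D3(BJ)/def2-SVP in the gas phase goes with the longer O9-C7 distance at the transition state.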